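The question is which bonds change in the step `[BH3-:9][NH3+:6].C/[N:5]=[CH:4]/C1CCC1>>[BH2:9][NH2:6].C[NH:5][CH2:4]C1CCC1` and how high its barrier is.

B9 carries three hydrogens, one of them H9, and a formal negative charge. N6, bonded to B9, carries three hydrogens, one of them H6, and a formal positive charge. In the other molecule, C4 and N5 are joined by a double bond. N5 carries a methyl group. C4 carries one hydrogen and a cyclobutyl group. That ring holds four carbon atoms.

Now read across the arrow. On the right, N5 holds the former H6 beside its methyl group and C4, and C4 holds the former H9 beside its own hydrogen and the cyclobutyl group. H6 has changed partner: H6-N6 breaks and H6-N5 forms. H9 has changed partner too: B9-H9 breaks and H9-C4 forms. Two bonds form and two break, and each of the two hydrogens ends on a different atom of the imine. C4-N5 drops to a single bond, and the imine becomes the amine `CNCC1CCC1`. The other molecule ends as `[BH2:9][NH2:6]`, with two hydrogens on B9, two on N6 and no formal charge drawn on either atom. B9-N6 is drawn as a single bond on both sides of the arrow. No bond between a heavy atom of one molecule and a heavy atom of the other stands on either side, so the two molecules exchange hydrogens and nothing else. All of these changes belong to one step with one saddle point. How high does that saddle point stand?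

No structure was relaxed in a solvent: each number there rests on single points at the gas-phase geometries and is set against the gas phase; energies are electronic, at B3LYP-D3(BJ)/def2-SVP, the barrier counted from the complex of the two partners; 0.5 kcal/mol or less counts as about the same. The calculation finds a barrier of 18.9 kcal/mol in the gas phase. At the reactant end of this step, H6 stands on N6 and H9 stands on B9. For acetonitrile, the conductor-like model raises the barrier by 4.0 kcal/mol; SMD raises it by 4.3 kcal/mol. For toluene, the conductor-like model raises the barrier by 2.2 kcal/mol; SMD raises it by 2.4 kcal/mol. Of the two solvents in the conductor-like model, acetonitrile gives the higher barrier, by 1.8 kcal/mol. The cyclobutyl group on C4 stays intact across the arrow. By charge is meant the IAO charge. The named atoms are, as drawn, B9, N6, H6 and H9 in the one molecule and C4 and N5 in the other; at them H6-N5 and H9-C4 form, H6-N6 and B9-H9 break, and C4-N5 drops to a single bond. The named atoms bear about as much charge, whatever its sign, at the transition state as at the reactant end of the path. In every 100 steps computed alike whose named atoms bear about as much charge, signs aside, at the transition state, acetonitrile in the conductor-like model lowers the barrier in 51, raises it in 16 and leaves it about the same in 33: this step belongs to the 16 with the higher barrier; in SMD acetonitrile raises this step's barrier.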